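Which bonds change in the step `O=[N+]([O-])c1cccc([C:10]([CH:7]=[C:6]=[O:4])=[O:1])c1.C[C:3]#[CH:8]>>C[c:3]1[c:6](=[O:4])[cH:7][c:10](-c2cccc([N+](=O)[O-])c2)[o:1][cH:8]1`, and how high is its barrier? Two bonds have to be made, O1-C8 and C6-C3, and none has to be broken outright; the remaining changes are changes of bond order. The partners are the ketene `[O:4]=[C:6]=[CH:7][C:10](=[O:1])c1cccc([N+](=O)[O-])c1` and propyne `[CH:8]#[C:3]C`. In the ketene, C10 bears a nitrophenyl ring and is a carbonyl carbon with O1 on it. C10 is joined to C7, a carbon with one hydrogen, and C7 is joined by a double bond to C6, which is doubly bonded to O4. So O1, C10, C7 and C6 make an open chain of four atoms, with a carbonyl oxygen at one end and the ketene carbon at the other. In propyne, C3 carries the methyl group, C8 carries the hydrogen, and the two are joined by a triple bond.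

The product `C[c:3]1[cH:8][o:1][c:10](-c2cccc([N+](=O)[O-])c2)[cH:7][c:6]1=[O:4]` shows how the partners pair up: O1 is bonded to the terminal carbon C8, and C6 to C3, the carbon with the methyl group. Its ring has six members, O1, C10, C7, C6, C3 and C8, and it is a pyranone. The valences can now be settled along the chain. O1-C10 drops to a single bond, so O1 becomes the ring oxygen between C10 and C8. C10-C7 rises to a double bond. C7-C6 drops to a single bond, and C6 keeps O4 as the carbonyl group of the ring. C8-C3 drops to a double bond. No hydrogen moves: C7 and C8 each keep their one hydrogen, and the methyl group stays on C3, next to the carbonyl carbon C6. The nitrophenyl ring stays on C10, next to O1. Every atom of the two partners ends up in the product. What remains is the height of the barrier to this ring closure.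

No structure was relaxed in a solvent: each number there rests on single points at the gas-phase geometries and is set against the gas phase; energies are electronic, at B3LYP-D3(BJ)/def2-SVP, the barrier counted from the complex of the two partners; 0.5 kcal/mol or less counts as about the same. For this ring closure the calculation arrives at a barrier of 21.0 kcal/mol in the gas phase. In the conductor-like model acetonitrile raises the barrier by 2.0 kcal/mol and toluene raises it by 1.1 kcal/mol. In SMD acetonitrile raises the barrier by 2.3 kcal/mol and toluene raises it by 1.2 kcal/mol. For each solvent the two continuum models, the conductor-like one and SMD, give barriers within 0.5 kcal/mol of each other. The charges are IAO charges. The labelled atoms are, as drawn, O1, C10, C7, C6 and O4 of the ketene and C3 and C8 of propyne; at them O1-C8 and C6-C3 form, C10-C7 rises to a double bond, O1-C10 and C7-C6 drop to single bonds, C8-C3 drops to a double bond, and O4-C6 is drawn double on both sides. At the transition state the labelled atoms bear 0.20 e less charge, signs aside, than at the reactant end of the path. In every 100 steps computed alike whose labelled atoms bear over 0.10 e less charge, signs aside, at the transition state, acetonitrile in the conductor-like model lowers the barrier in 31, raises it in 34 and leaves it about the same in 35: this step belongs to the 34 with the higher barrier; in SMD acetonitrile raises this step's barrier.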